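How high is the barrier for this step, and how long is the sulfur-carbon bond at its transition state?

Good question; let us take it slowly and begin with the drawn structures: `c1(/[CH:9]=[CH:7]/[C:1](=O)c2cc(OC)c(OC)c(OC)c2)ccccn1.O(C)C(=O)C[S-:2]>>O(c1c(OC)c(OC)cc(/[C:1](=[CH:7]/[C@H:9](c2ccccn2)[S:2]CC(OC)=O)[O-])c1)C`. On the left, the substrate has a carbonyl group at C1 that bears a ring with three methoxy groups. C1 is joined to C7, C7 is double-bonded to C9, and C9 bears a pyridine ring. The thioglycolate thiolate carries its negative charge on S2, and a methylene group links S2 to an ester group. On the right, C9-S2 is a new bond, C7-C9 and the carbonyl bond at C1 become single bonds and C1-C7 becomes a double bond. The negative charge now stands on the oxygen attached to C1.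

As drawn, the step is a conjugate addition of a thiolate to an unsaturated carbonyl compound.

Before we look at any energy, consider a forecast made from the drawings. The forecaster was given the structures, the bonds that change, the method and the questions, but no number. The forecaster reasoned that in the gas phase electrostatic attraction would hold the thiolate near the substrate. It reasoned that the barrier would then be the intrinsic cost of bringing sulfur to C9 and reorganizing the conjugated system. The forecaster thought that soft and polarizable sulfur would add easily to a soft carbon. The forecaster expected the pyridine ring to make C9 more electrophilic, and it expected the trimethoxyphenyl group to weaken the acceptor power of the carbonyl group slightly. It expected the ester group to make the thiolate a little less reactive. The forecaster reasoned that C9-S2 would be long and partly formed at the saddle point because sulfur is large and the attack is soft.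

Now we can turn to the calculation. Energies and geometries are those of OrbMol v2, which is a neural network potential. The potential was fitted to ωB97M-V/def2-TZVPD. Geometries and energies both include a correction from a small network taught on related steps at the potential's target DFT level. Here, gas-phase electronic energy is meant, measured from the two partners' complex.

Your first question has a direct answer: the computation gives a barrier of 1.5 kcal/mol. The blind forecast of 7.0 kcal/mol for the barrier turned out 5.5 kcal/mol too high. The step as a whole comes with a -4.3 kcal/mol reaction energy from the first minimum to the last. One arrangement and conformer of the partners was followed, and a lower one may exist.

Next, look at the bonds themselves. GFN2-xTB provided charges and Wiberg bond orders. The saddle point shows a bond order of 0.38 for C9-S2 at the transition state, a bond order of 1.43 for C7-C9 and a bond order of 1.24 for C1-C7. In the same picture, the thioglycolate thiolate has given up electron density at the transition state, and the substrate has taken up electron density at the saddle point.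

That leaves your second question, the length of the sulfur-carbon bond. The optimised geometries have C9-S2 of length 1.87 Å at the path's end and C9-S2 at 2.35 Å at the transition state. The forecast of 2.42 Å for C9-S2 was 0.07 Å too long. One barrier of the step, forward or back, is near the method's error. The saddle point lies below the separated partners.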